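Both reactions use the same nitrile, `N#Cc1cc(F)cc(F)c1`, and in both its carbon-nitrogen end meets a chain of three atoms, carbon, nitrogen and sulfur. Drawn with labels, the hydrogen member runs `[CH:1]#[N+:5][S-:8].Fc1cc(F)cc([C:3]#[N:2])c1>>Fc1cc(F)cc(-[c:3]2[s:8][n:5][cH:1][n:2]2)c1`. The bonds that form are C1-N2 and S8-C3. The product, `Fc1cc(F)cc(-c2ncns2)c1`, carries a five-membered ring.

What differs? Only the group on C1: the hydrogen of `[CH:1]#[N+:5][S-:8]` gives way to the propyl group of `CCC[C:1]#[N+:5][S-:8]`, and the product becomes `CCC[c:1]1[n:5][s:8][c:3](-c2cc(F)cc(F)c2)[n:2]1`. C1 is an end of the new bond C1-N2, so the group sits directly on an atom that gains a bond. S8, the other end of the chain, lies two bonds away from C1. Does the exchange touch the barrier at all, and does it touch one new bond, the other, or both?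

The barrier comes first, and for all energies, here the level is ωB97M-V/def2-TZVP//B3LYP-D3(BJ)/def2-SVP in the gas phase, energies are told in electronic energy and a barrier is measured from the separated molecules, save where something else is named. In the calculation, from the hydrogen member to the propyl member the barrier in electronic energy above the separated molecules at ωB97M-V/def2-TZVP//B3LYP-D3(BJ)/def2-SVP in the gas phase goes down by 1.7 kcal/mol, from 8.2 kcal/mol to 6.5 kcal/mol.

What do the two transition states look like? Start at the carbon that carries the group: how long is the new bond there? In the optimised structures, C1-N2 at the transition state of the hydrogen member, 2.05 Å, is shorter than that bond at the transition state of the propyl member, 2.09 Å.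

And at the other end of the chain, where sulfur meets the nitrile carbon? There, S8-C3 at the transition state of the hydrogen member, 2.75 Å, is longer than that bond at the transition state of the propyl member, 2.59 Å.

Distances alone leave open how much bonding has developed. For that question, bond orders are Wiberg bond orders in the IAO basis, at B3LYP-D3(BJ)/def2-SVP. Comparing the two forming bonds across the pair, the mean share of their change in bond order that the two forming bonds have made at the transition state of the hydrogen member, 21%, and that at the transition state of the propyl member, 23%, are about the same. On the position along the path, the transition state is early in both members.

How evenly do the two new bonds develop within each member? C1-N2 and S8-C3 are about equally far along at the transition state of the hydrogen member, and at the transition state of the propyl member, S8-C3 and C1-N2 are about equally far along. As a single figure for each, the synchronicity at the transition state of the propyl member, 0.99, is larger than that at the transition state of the hydrogen member, 0.88.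

Where does the step end? Counting from the starting molecules to each ring product, the reaction energy in electronic energy between the separate, relaxed molecules of the two sides at ωB97M-V/def2-TZVP//B3LYP-D3(BJ)/def2-SVP in the gas phase for the propyl member, -58.4 kcal/mol, is higher than that for the hydrogen member, -61.4 kcal/mol.

For the method behind the geometries, the barrier in electronic energy above the separated molecules at B3LYP-D3(BJ)/def2-SVP in the gas phase for the hydrogen member, 4.4 kcal/mol, is higher than that for the propyl member, 2.5 kcal/mol.

Which distance at the transition state goes with the barrier in this pair?

In this pair the lower barrier in electronic energy above the separated molecules at ωB97M-V/def2-TZVP//B3LYP-D3(BJ)/def2-SVP in the gas phase goes with the shorter S8-C3 distance at the transition state.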